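`C[C:3](=[CH2:5])/[CH:1]=[CH:2]/Cl.N#C[C:4]#[CH:8]`

Six atoms make up the ring in which the bonds change, C5, C3, C1 and C2 from one molecule and C4 and C8 from the other, in the reaction `C[C:3](=[CH2:5])/[CH:1]=[CH:2]/Cl.N#C[C:4]#[CH:8]>>C[C:3]1=[CH:1][C@H:2](Cl)[C:4](C#N)=[CH:8][CH2:5]1`. The chain C5, C3, C1, C2 is a conjugated diene, with double bonds at C5-C3 and C1-C2 and a single bond at C3-C1. C5 is a methylene end, C3 carries a methyl group, C1 carries one hydrogen, and C2, at the other terminus, carries one hydrogen and a chlorine. The partner is a terminal alkyne with the triple bond C8-C4: C8 carries hydrogen and C4 carries a cyano group. Two bonds form: C5-C8 joins the methylene end to the hydrogen-bearing alkyne carbon, and C2-C4 joins the chlorine-bearing carbon to the cyano-bearing alkyne carbon. In the same step, C5-C3 and C1-C2 each drop to a single bond, C3-C1 rises to a double bond, and C8-C4 drops to a double bond. The product has a new six-membered carbon ring. C5 is now a methylene group within it, and C2 is a saturated stereocentre bearing the chlorine and one hydrogen.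

Of this reaction's class 36 reactions are computed by us and summarised on a card (the numbers of one class's reactions, counted together); each is, as drawn, a Diels-Alder reaction with an alkyne as the dienophile; all of them pair cyanoacetylene or dicyanoacetylene with a cyclopentadiene or a furan that bears one group, or with a 1,3-butadiene that bears one or two groups; they have 10 to 11 non-hydrogen atoms in all. A barrier counts from the separated molecules; all energies are electronic, at ωB97M-V/def2-TZVP//B3LYP-D3(BJ)/def2-SVP in the gas phase. On the card the middle eight tenths of the barriers run from 15.7 kcal/mol to 22.2 kcal/mol, around a median of 17.5 kcal/mol. Tried on its own members, each left out in turn, the median of the others misses the calculated barrier by 2.0 kcal/mol on the mean; 64% of these estimates lie within two kcal/mol. For this reaction the estimate, the median of the other members, is 17.4 kcal/mol. Computed for this reaction itself, the barrier is 20.5 kcal/mol. This reaction's barrier falls inside the span of eight of ten of the card's barriers. Estimate and calculation lie 3.1 kcal/mol apart, the estimate too low; on the mean the card errs by 2.0 kcal/mol, so this miss is the larger. For the two forming bonds the card keeps two counts: one of the shorter and one of the longer in each reaction; at the saddle point, eight of ten of the card's reactions show the shorter forming bond (C5-C8 here) at 1.97 Å to 2.21 Å; estimate 2.07 Å, calculation 2.05 Å; eight of ten of the card's reactions show the longer forming bond (C2-C4 here) at 2.37 Å to 2.76 Å; estimate 2.50 Å, calculation 2.68 Å.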